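Take the two molecules as drawn, `CC(C)[C:9](C)=[C:2]=O.CC[CH:1]=[O:4]>>CC[C@H:1]1[C@:9](C)(C(C)C)[C:2](=O)[O:4]1`, and start with the groups on the labelled atoms. C9 carries a methyl group and an isopropyl group, and it is doubly bonded to C2. C2 in turn holds a doubly bonded, unlabelled oxygen. You are looking at a ketene, `CC(=C=O)C(C)C`. Now the other molecule. C1 carries an ethyl group and one hydrogen, and it is doubly bonded to O4. That is an aldehyde, `CCC=O`.

What stands on the other side of the arrow? The product, `CC[C@@H:1]1[O:4][C:2](=O)[C@@:9]1(C)C(C)C`, contains a four-membered ring of three carbons and one oxygen. Walk round it with me: C1 is bonded to C9, C9 to C2, C2 to O4, and O4 back to C1. Which of those links are new? C9-C1 forms, joining the carbon with the methyl and isopropyl groups to the carbon with the ethyl group. C2-O4 forms as well, joining the central ketene carbon to the aldehyde oxygen. And the links that were already there? C9-C2 drops to a single bond, and C1-O4 drops to a single bond. Two bonds form and none breaks.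

Now count neighbours, atom by atom. C2 goes from two neighbours to three: C9, its own oxygen and O4. That oxygen stays doubly bonded to C2, as the carbonyl group of the ring. O4 goes from one neighbour to two. C1 goes from three neighbours to four, and it keeps its ethyl group and its hydrogen. C9 also goes from three neighbours to four: the methyl carbon, the isopropyl carbon, C2 and C1. Do the three alkyl groups change places? As drawn, each stays on its carbon from one side of the arrow to the other. C1 and C9 are both stereocentres in the product as drawn.

Each number in a solvent rests on single points at the gas-phase geometries, in electronic energy at B3LYP-D3(BJ)/def2-SVP, and is set against the gas phase; the barrier is counted from the complex of the two partners; up to 0.5 kcal/mol counts as about the same. The calculation finds a barrier of 26.2 kcal/mol in the gas phase. In acetonitrile the barrier moves down 0.4 (conductor-like model) and down 0.3 (SMD), in toluene down 0.2 and up 0.1, in kcal/mol: all four lie within 0.5 and count as about the same as in the gas phase. Charges are IAO charges. The labelled atoms are the two ketene carbons C9 and C2 and the aldehyde carbon C1 and oxygen O4, and at them C9-C1 and C2-O4 form while C9-C2 and C1-O4 each drop to a single bond. Signs aside, the labelled atoms bear about as much charge at the transition state as at the reactant end of the path: within 0.10 e. Of every 100 of the 8,461 steps computed alike whose labelled atoms bear about as much charge, signs aside, at the transition state, within 0.10 e, acetonitrile in the conductor-like model lowers the barrier in 54, leaves it about the same in 33 and raises it in 13: this step is one of the 33 with about the same barrier; in SMD acetonitrile leaves this step's barrier about the same.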